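How high is the barrier when the pyrrole ring of this molecule swings past the pyridine ring that carries it? Time to look at the drawing.

`[CH2:3]([c:6]1cc[cH:2][n:1]1-[c:5]1[c:4](cc(c[n:8]1)N/C(=C1/c2ccc(cc2NC1=O)C(OC)=O)c1ccccc1)[CH3:9])N(C)C`

Behind coordinates and energies stands a neural network potential named OrbMol v2. Reading from one end, a benzene ring with a methyl ester is fused to a five-membered lactam ring. The lactam carbon next to the carbonyl is double-bonded to an outer carbon, and that carbon carries a phenyl ring and an amine nitrogen. The amine leads to the six-membered pyridine ring, and pyridine carbon C5 is bonded to N1, the nitrogen of the pyrrole. All the action in these notes sits at N1-C5.

What happens here is the passage of two linked aromatic rings through a common plane. Now for the neighbours of that bond. Next to the axis, C6 bears a methylene carbon, C2 bears a hydrogen, C4 bears a methyl group and N8 is bare. The methylene carbon on C6 carries a dimethylamino group and the hydrogen H3, H9 belongs to the methyl group on C4, and H2 is the hydrogen on C2.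

My questions for the drawing are these. How far apart do the ring planes start and finish? Which atoms meet when the rings line up, and how much room do they have? Does the link itself stretch, or does the angle at N1 open? Does the end lie above the start?

In the form it leaves the twist of one ring against the other is about 65°, at the saddle point 4°, in the form it reaches about 70°. At the transition state the dihedral angle C6-N1-C5-C4 comes to 175°. At the transition state C6 faces N8 and C2 faces C4. On the edge where C6 faces N8, the closest contact at the transition state is H3···N8 at 2.37 Å. On the edge where C2 faces C4, the closest contact at the saddle point is H2···H9 at 1.98 Å. The angle C6-N1-C5 moves from 125° through 126° at the saddle to 127°. N1-C5 stays at 1.42 Å throughout.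

On to the energies, and first a note on their origin. The potential was built to copy ωB97M-V/def2-TZVPD. Next comes the bookkeeping for every number below. Counting starts at the first minimum, in gas-phase electronic energy, except where stated. The climb from the form it leaves costs a 10.4 kcal/mol barrier in electronic energy.

The barrier comes from one starting conformer. Adding thermal terms at the same saddle gives 12.1 kcal/mol as the free energy of activation at 298 K (low modes after Grimme). The end lies 2.3 kcal/mol above the start in electronic energy, and in free energy at 298 K, end minus start is 2.0 kcal/mol. From the far side, the saddle presents a barrier of 8.1 kcal/mol in electronic energy for the way back. One limit belongs in these notes as well.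

Only this passage was computed, not the one that brings C6 past C4.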